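`Cc1c[c:1]([CH3:3])[n:2](-[c:4]2[cH:5]c(N3CCCc4ccccc43)cc[c:9]2[N+:8](=O)[O-])[n:6]1`

I begin at N2-C4, the axis of molecule A, `Cc1c[c:1]([CH3:3])[n:2](-[c:4]2[cH:5]c(N3CCCc4ccccc43)cc[c:9]2[N+:8](=O)[O-])[n:6]1`. In the other drawing, molecule B, `Cc1c[c:10](C)[c:14](-[c:15]2[c:11]([Cl:13])cnc(N3CCn4cc(C(=O)N5CCCC5)nc4C3)[cH:12]2)[n:16]c1`, my axis is C15-C14. The step, each time, is a turn around the bond linking two aromatic rings, through the plane. I read the rings first. In molecule A, a five-membered ring with two adjacent nitrogens meets a six-membered carbon ring. In molecule B, two six-membered rings meet, and each holds one nitrogen. The source of both energies and geometries is a neural network potential, OrbMol v2. Now I compare the two axes. Here is what is alike: on one ring of each, a methyl group and a bare nitrogen flank the axis. Here is what differs: one end of the axis in molecule A is a ring nitrogen, while both ends in molecule B are carbons.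

I take molecule A first. Next to the axis of molecule A, C9 bears a nitro group, C5 bears a hydrogen, C1 bears a methyl group and N6 is bare. Going through the plane brings C1 of molecule A past C5 and N6 past C9. I follow the angle next. The twist of one ring against the other of molecule A goes from about 60° in the starting form to 1° at the top of the barrier and to about 65° in the final form. Then I check the contact at that pass. Where C1 of molecule A passes C5, H3···H5 closes to 2.04 Å at the top of the barrier. C9-N8 of molecule A turns as well on the way.

I repeat the reading for molecule B. Of the four atoms beside the axis of molecule B, C10 bears a methyl group, N16 is bare, C11 bears a chlorine and C12 bears a hydrogen. Going through the plane brings C11 of molecule B past N16 and C12 past C10. I note the angle again. The twist about C15-C14 of molecule B goes from about 70° in the starting form to 1° at the top of the barrier and to about 70° in the final form. Where C11 of molecule B passes N16, the nearest approach is Cl13···N16 at 2.83 Å.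

Now I turn to the energies. Values are gas-phase electronic energy, measured from the starting form. I get a saddle point 7.0 kcal/mol above the start for molecule A and a 12.2 kcal/mol barrier for molecule B. Each barrier comes from one starting conformer only. I also compare the two ends of each turn. The end minus the start of molecule A comes to 0.8 kcal/mol, and the two count as level. The second minimum of molecule B sits 1.2 kcal/mol above the first. I remind myself where these numbers come from. The potential stands in for ωB97M-V with def2-TZVPD. I also keep the limits of the search in mind. One saddle point was found in each molecule, and more may exist. I set the two barriers side by side. Molecule B has the higher barrier, 5.2 kcal/mol above that of molecule A. I look away from the axis too. Molecule A carries a tetrahydroquinoline joined through its nitrogen, and molecule B carries a fused imidazole ring system bearing a pyrrolidine amide. These molecules differ in more than the groups beside the axis.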